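I start with what the forecaster could see. It had the drawn structures, the list of bonds that change, the method and the medium. It had no energy, no length, no frequency.

The starting molecule is `C=NCN`. With labels, the step is `N[CH2:9][N:4]=[CH2:7]>>N[CH:9]=[N+:4]=[CH-:7].[H][H]`. I read it off slowly. C9 carries an amino group and the hydrogen H9. C9 is joined to N4. N4 is double-bonded to C7, and C7 carries H7. Three bonds are at stake. C9-H9 breaks. C7-H7 breaks. H7-H9 forms. The two hydrogens leave as `[H][H]`, and `[CH-:7]=[N+:4]=[CH:9]N` stays behind, drawn with a positive nitrogen and a negative carbon. The reacting atoms C7, N4, C9, H9 and H7 close a ring of five at the transition state.

Now the reasoning from the structures alone. The forecaster reasoned that two strong bonds from carbon to hydrogen are given up while only one bond between the hydrogens is gained. It reasoned that the fragment left behind is a charge-separated dipole, which it thought would add to the cost. The forecaster thought the amino group on C9 might ease the climb somewhat, but it expected the penalty to remain. It therefore expected a very costly climb. The forecaster concluded that the transition state should look like the product side. It expected the two hydrogens to stand close to their final separation there. It expected C9-H9 to be stretched well past a normal bond from carbon to hydrogen.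

I move on to geometry. At the start the calculation gives C9-H9 measuring 1.12 Å at the reactant end of the path and C7-H7 measuring 1.11 Å. At the saddle point it finds H7-H9 at 0.91 Å and C7-H7 at 1.62 Å and C9-H9 at 1.89 Å at the transition state. For reference, the calculation ends with H7-H9 measuring 0.77 Å at the product end of the path. The saddle point has a single imaginary frequency of 785i cm-1.

How far have the bonds gone? A convention is needed here: the bond orders are of Wiberg's kind, in the IAO basis and the charges are IAO charges, at B3LYP-D3(BJ)/def2-SVP. By that count, the three forming and breaking bonds have made 69% of their change in bond order on average at the transition state. Bond by bond, C9-H9 stands at 76% of its change in bond order, and C7-H7 stands at 66% of its change in bond order. For the new bond, H7-H9 stands at 65% of its change in bond order. As for the course of the path, along the path the bonds change in one stage.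

Next the energy. The convention: barriers are counted from the minimum at the reactant end of the path; unless something else is named they are given in electronic energy, in the gas phase, at ωB97M-V/def2-TZVP//B3LYP-D3(BJ)/def2-SVP. The calculation gives a barrier of 70.9 kcal/mol in electronic energy above the minimum at the reactant end of the path at ωB97M-V/def2-TZVP//B3LYP-D3(BJ)/def2-SVP in the gas phase. Across the whole step it gives a reaction energy of 56.7 kcal/mol in electronic energy between the minima at the two ends of the path at ωB97M-V/def2-TZVP//B3LYP-D3(BJ)/def2-SVP in the gas phase.

Now I go through the guesses, one at a time. On the height of the climb: the blind forecast of 98.0 kcal/mol for the barrier in electronic energy above the minimum at the reactant end of the path at ωB97M-V/def2-TZVP//B3LYP-D3(BJ)/def2-SVP in the gas phase came out 27.1 kcal/mol too high. On where the saddle point lies: the blind forecast that the transition state would be late holds: the saddle point is late. On the distance between the two hydrogens: the blind forecast of 0.92 Å for H7-H9 at the transition state came out 0.01 Å too long, which counts as a hit. On the breaking bond at C9: the forecast of 1.50 Å for C9-H9 came out 0.39 Å too short.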